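`C[C:10](=[O:2])[C:7](c1ncco1)=[C:5]=[O:8].C1C[C:1](=[O:6])C1>>C[C:10]1=[C:7](c2ncco2)[C:5](=[O:8])[O:6][C:1]2(CCC2)[O:2]1`

`COC[C:7](=[C:5]=[O:8])[C:10](C)=[O:2].C1C[C:1](=[O:6])C1>>COC[C:7]1=[C:10](C)[O:2][C:1]2(CCC2)[O:6][C:5]1=[O:8]`

One class holds both reactions shown: taken from left to right as drawn, either one is a [4+2] cycloaddition of an alpha-oxoketene with a carbonyl compound to a 1,3-dioxin-4-one.

The single change between the two structures is the group on C7: an oxazol-2-yl ring, bonded through its carbon between nitrogen and oxygen, in the oxazol-2-yl member, and a methoxymethyl group, bonded through its methylene carbon, in the methoxymethyl member. The left-hand side of each reaction holds two molecules. One is a ketene, in which C5 carries O8 and is doubly bonded to C7, and C7 is also bonded to C10, the carbonyl carbon of an acetyl group with the oxygen O2. The other is cyclobutanone, with O6 on its carbonyl carbon C1. The right-hand side of each reaction holds one molecule, with a six-membered ring of O2, C1, O6, C5, C7 and C10, and C1 is a spiro centre shared with the four-membered ring. The same changes apply to both members. O2-C1 forms. C5-O6 forms. O2-C10 drops to a single bond. C7-C5 drops to a single bond. C1-O6 drops to a single bond. C10-C7 rises to a double bond. The changed group stands on C7 on both sides, and C7 is itself an atom whose bonds change. On the right-hand side, C7 is a ring atom. Of the atoms that gain a new bond, C5 is next to C7, and O2 is two bonds from it through C10.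

Only the medium changes; the reaction energies stay electronic and at B3LYP-D3(BJ)/def2-SVP; which member has the lower, that is the more negative, reaction energy is said only for differences above 1.0 kcal/mol; a reaction energy is, for both members, the difference between the separate, relaxed molecules of the two sides, left-hand side subtracted from right-hand side; in the solvent model no structure is relaxed again: reactants and products stand as optimised in the gas phase.

The reaction energies in the gas phase are -30.8 kcal/mol (the oxazol-2-yl member) and -30.6 kcal/mol (the methoxymethyl member): too close to call, the difference being 0.2 kcal/mol.

In a conductor-like polarizable continuum model of acetonitrile, -29.7 kcal/mol is computed as the reaction energy of the oxazol-2-yl member, -28.0 kcal/mol as that of the methoxymethyl member, so that the oxazol-2-yl member lies 1.7 kcal/mol lower.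

Run the methoxymethyl member's reaction forwards and the oxazol-2-yl member's backwards, on paper: the energy of that exchange is the methoxymethyl member's reaction energy less the oxazol-2-yl member's.

The step from the gas phase to the conductor-like model of acetonitrile changes the reaction energy of the oxazol-2-yl member by +1.1 kcal/mol and that of the methoxymethyl member by +2.6 kcal/mol; the difference was +0.2 kcal/mol and becomes +1.7 kcal/mol: a change of 1.5 kcal/mol.

Within the class (824 counted pairs from 468 reactions), by size, reaction energies shift by 1.7 kcal/mol in the median and differences change by 0.5 kcal/mol; eight in ten differences change by no more than 1.1 kcal/mol; of 551 pairs with a lower member in the gas phase, that member is still the lower in the conductor-like model of acetonitrile in 502, the other one in 1, and the call is too close in 48; this pair was itself counted.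

Looking ahead to the next pair of this class, take the difference in the conductor-like model of acetonitrile to be its value in the gas phase: within 1.1 kcal/mol of that value eight times out of ten; of the 551 ranked pairs the ranking survives in 502; single reaction energies are shifted at least twice as much, 1.7 kcal/mol against 0.5 kcal/mol in the median; the counts compare one setting with the other and give no verdict on the continuum model.

Held against that rule, this pair's difference changes by 1.5 kcal/mol, outside the rule's 1.1 kcal/mol; and a ranking is possible in the conductor-like model of acetonitrile (the oxazol-2-yl member lower) but not in the gas phase.

How often such an estimate holds was counted on some computed cases of the class; for further cases it may hold less often.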